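`C[Si](C)(C)[C:7](=[CH2:5])/[C:4](Cl)=[CH:1]\[CH3:3]`

On the board we need H3-C5 to form and H3-C3 to break. Let us read the reactant, `[CH2:5]=[C:7](/[C:4](Cl)=[CH:1]\[CH3:3])[Si](C)(C)C`, from one end of the chain. C5 is the methylene end, joined by a double bond to C7, and C7 also carries the trimethylsilyl group. C7 is bonded to C4, which bears the chlorine, and C4 is joined by a double bond to C1. C1 carries C3, the methyl carbon that gives up H3.

In the same step, C3-C1 rises to a double bond and C4-C7 rises to a double bond, while C1-C4 drops to a single bond and C7-C5 drops to a single bond. What we reach is `[CH2:3]=[CH:1]/[C:4](Cl)=[C:7](\[CH3:5])[Si](C)(C)C`, with C5 now a methyl carbon and C3 a methylene end.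

The saddle point and the minima on both sides come from optimisation at B3LYP-D3(BJ)/def2-SVP, in the gas phase. The other two levels, B3LYP/def2-SVP and PBE0-D3(BJ)/def2-SVP, are single-point energies on those structures. How high is this saddle point? How far does its height shift when we leave out the dispersion term, and how far when we change to PBE0-D3(BJ)/def2-SVP?

Before we write any energy down, barriers are counted from the reactant at its lowest located minimum; unless something else is named they are given in electronic energy, in the gas phase, at B3LYP-D3(BJ)/def2-SVP. We begin with the dispersion term: at B3LYP-D3(BJ)/def2-SVP, in electronic energy, the D3(BJ) dispersion term moves the barrier, counted from the reactant at its lowest located minimum, by 0.4 kcal/mol, which counts as about the same. Then we change the level: in electronic energy in the gas phase, the change from B3LYP-D3(BJ)/def2-SVP to PBE0-D3(BJ)/def2-SVP//B3LYP-D3(BJ)/def2-SVP lowers the barrier, counted from the reactant at its lowest located minimum, by 1.9 kcal/mol.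

For the barriers themselves, keeping the structures of the saddle point and of the minima on both sides as B3LYP-D3(BJ)/def2-SVP gave them, the barrier in electronic energy above the reactant at its lowest located minimum in the gas phase is 33.7 kcal/mol at B3LYP-D3(BJ)/def2-SVP, 34.1 kcal/mol at B3LYP/def2-SVP and 31.9 kcal/mol at PBE0-D3(BJ)/def2-SVP.

One question remains: how do the two ends of this step lie against each other once the former H3 is bonded to C5?

The calculation gives a -1.0 kcal/mol reaction energy in electronic energy between the separate, relaxed molecules of the two sides at B3LYP-D3(BJ)/def2-SVP in the gas phase. Beside that entry we write a -1.2 kcal/mol reaction energy in electronic energy between the separate, relaxed molecules of the two sides at B3LYP/def2-SVP//B3LYP-D3(BJ)/def2-SVP in the gas phase. The final entry on the board is a -1.0 kcal/mol reaction energy in electronic energy between the separate, relaxed molecules of the two sides at PBE0-D3(BJ)/def2-SVP//B3LYP-D3(BJ)/def2-SVP in the gas phase.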